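In `CO[CH2:9][CH2:7][CH:1]=O>>CO[CH:9]=[CH2:7].O=[CH2:1]`, a methoxy group sits on C9, an aldehyde group has C1 as its carbon, and the methylene C7 joins the two. This step is classed by the bonds that change in it: a carbon-hydrogen bond forms, a carbon-carbon bond breaks, a carbon-hydrogen bond breaks and a carbon-carbon single bond becomes a double bond; the other members are steps that start from one molecule, taken from two public data sets and computed anew, that share this pattern. In the steps of one class the same bonds change and the same ones share an atom; the members have at most 10 non-hydrogen atoms.

What does the starting molecule carry at each reacting atom? `CO[CH2:9][CH2:7][CH:1]=O` is one open chain: a methyl group on an ether oxygen, then C9, C7 and C1. C9 bears that oxygen and two hydrogens, one of them H9. C7 bears two hydrogens. C1 bears the carbonyl oxygen and one hydrogen.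

Which bonds change, and between which atoms? H9 changes its carbon: C9-H9 breaks and C1-H9 forms. C7-C1 breaks, and this cuts the chain between the methylene and the aldehyde carbon. C9-C7 rises to a double bond. At the saddle point, C9, C7, C1 and H9 form a ring of four atoms.

What comes out of the cut chain? Two molecules do. One is methyl vinyl ether, `CO[CH:9]=[CH2:7]`, where C9 now bears the methoxy group and one hydrogen, and C7 is a methylene end. The other is formaldehyde, `O=[CH2:1]`, where C1 now bears the former H9 beside its own hydrogen and the carbonyl oxygen.

The two barriers told here count from the minimum at the reactant end of the path; in this class one molecule passes through the saddle point; all at B3LYP-D3(BJ)/def2-SVP, geometries and harmonic frequencies too, as an ideal gas at 298.15 K and 1 atm. Three terms lead from the electronic barrier to the free energy of activation: zero-point energy, thermal enthalpy, and minus the temperature times the entropy, each as a change. In electronic energy the barrier is 69.5 kcal/mol, in free energy 66.8 kcal/mol: this step's correction comes to -2.7 kcal/mol. 270 of this class's steps give a median correction of -3.1 kcal/mol; their middle four fifths span -6.1 kcal/mol to -2.0 kcal/mol; the step told here lies inside that range. With only the electronic barrier of a further step in hand: take off 3.1 kcal/mol, keep 3.0 kcal/mol as margin; at least four of five counted steps lay inside. For this step the median correction gives 66.4 kcal/mol, the computed barrier 66.8 kcal/mol: a gap of 0.4 kcal/mol, inside the margin.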